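In `NC(=O)[CH2:9][CH2:2][CH2:4][OH:7]` a primary amide group sits on C9, and C9 also carries H9. C2 is a methylene group bonded to C9 on one side and to C4 on the other. C4 is a second methylene group, and it bears the hydroxyl oxygen O7, which carries H7. The two hydrogens of interest therefore stand at opposite ends of a chain of four heavy atoms: C9, C2, C4 and O7. Neither the amide nitrogen nor the carbonyl oxygen carries a label, so no bond of that group stands among those that change. No atom in the drawn structures bears a formal charge.

The step as drawn is `NC(=O)[CH2:9][CH2:2][CH2:4][OH:7]>>[O:7]=[CH2:4].[H][H].NC(=O)[CH:9]=[CH2:2]`. Read from left to right, it takes one molecule apart into three: formaldehyde from C4 and O7, molecular hydrogen from H7 and H9, and acrylamide from the remaining atoms. H9-H7 forms, while C9-H9, C2-C4 and O7-H7 break. C9-C2 rises to a double bond, and C4-O7 rises to a double bond. At the transition state the reacting atoms form a ring of six atoms: H9, H7, O7, C4, C2 and C9.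

From these structures alone, the forecaster reasoned that the step would be intrinsically costly. It reasoned that the carbon-hydrogen bond and the oxygen-hydrogen bond would both be largely broken while H9-H7 would be only partly formed. The amide group on C9 was thought to help a little by polarizing C9-H9 and by stabilizing the developing C9-C2 double bond. The forecaster concluded that no group would lower the cost dramatically. The forecaster mistakenly judged C9-H9 to be the weakest of the bonds that would break; the carbon-carbon bond C2-C4 is in fact weaker. The forecaster reasoned that the adjacent carbonyl would activate C9-H9 as well. It expected C9-H9 to change ahead of H9-H7. The transition state should lie near the middle of the path, with all the bond changes in progress at once. The forecaster expected a single stage through one transition state.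

The calculation can now be followed along the path from the reactant end. For all that comes next, the level is B3LYP-D3(BJ)/def2-SVP in the gas phase and the energies are given in electronic energy, unless something else is named; a barrier is counted from the minimum at the reactant end of the path. Throughout, the bond orders are of Wiberg's kind, in the IAO basis and the charges are IAO charges. On the rising part of the path, four bonds are the ones to read, each by its length and bond order: H9-H7, C9-H9, C2-C4 and O7-H7. At 24% of the stretch of the path in which the bonds change the electronic energy at B3LYP-D3(BJ)/def2-SVP in the gas phase is 57.3 kcal/mol above the minimum at the reactant end of the path, with H9-H7 at 1.26 Å (bond order 0.11), C9-H9 at 1.32 Å (0.76), C2-C4 at 2.07 Å (0.79), O7-H7 at 1.05 Å (0.74).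

The next thing to look at is the top of the path, and two matters are worth keeping apart there: its height and its place. The climb to the transition state comes out as a barrier in electronic energy above the minimum at the reactant end of the path at B3LYP-D3(BJ)/def2-SVP in the gas phase that comes to 81.8 kcal/mol. Beside it stands a barrier in electronic energy above the minimum at the reactant end of the path at ωB97M-V/def2-TZVP//B3LYP-D3(BJ)/def2-SVP in the gas phase that comes to 90.7 kcal/mol. The blind forecast of 78.0 kcal/mol for the barrier in electronic energy above the minimum at the reactant end of the path at B3LYP-D3(BJ)/def2-SVP in the gas phase was 3.8 kcal/mol too low.

Where on the stretch of bond change does this maximum sit? The transition state lies at 50% of the stretch of the path in which the bonds change. How far have the individual bonds come by then? C9-H9 reaches half of its change at 38% of that stretch, and O7-H7 reaches half of its change at 40% of that stretch. C2-C4 reaches half of its change at 43% of that stretch, and H9-H7 reaches half of its change at 44% of that stretch. The blind forecast that the transition state would be central does not hold: judged by how far the bond changes have come, the transition state is late. The four bonds can also be compared at the saddle point itself. C9-H9 and O7-H7 are about equally far along at the transition state, and at the transition state, C2-C4 and H9-H7 are about equally far along. Turning to sequence, the blind forecast that C9-H9 would change before H9-H7 along the path has the numbers leaning in its favor: they put C9-H9 ahead, though not by enough on every measure for a firm call. One matter remains, the form of the path as a whole. The forecast that the path would run in one stage holds: the path has a single stage.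

Beyond the transition state, the same four bonds are the ones to read once more. At 73% of the stretch of the path in which the bonds change the electronic energy at B3LYP-D3(BJ)/def2-SVP in the gas phase is 74.5 kcal/mol above the minimum at the reactant end of the path, with H9-H7 at 0.76 Å (bond order 0.86), C9-H9 at 1.96 Å (0.06), C2-C4 at 2.27 Å (0.17), O7-H7 at 1.69 Å (0.09). At 73% of that stretch the path is not yet at its end: the energy there lies 25.1 kcal/mol above the minimum at the product end of the path. The step as a whole carries a reaction energy of 49.4 kcal/mol in electronic energy between the minima at the two ends of the path at B3LYP-D3(BJ)/def2-SVP in the gas phase.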